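`CC(C)C[C:8]1=[CH:7][C@@H:6](C)[C:5](=[O:3])[CH2:2]1`

Start with what sits around the carbonyl, as on any drawing of a ketone you plan to heat. The ring has five atoms: C5, C6, C7, C8 and C2. C5 is the ketone carbon, double-bonded to O3. On one side of it stands C6, a stereocentre as drawn, with one hydrogen and a methyl group. On the other side stands C2, a bare methylene. Across the ring lies the double bond between C7 and C8: C7 has only a hydrogen on it, while C8 carries the isobutyl group. So the two neighbours of C5 differ: one is substituted and the other is not.

The step to think through is `CC(C)C[C:8]1=[CH:7][C@@H:6](C)[C:5](=[O:3])[CH2:2]1>>CC(C)C[C:8](/[CH:7]=[CH:6]/C)=[CH2:2].[C-:5]#[O+:3]`. As drawn, from left to right, this step is a cheletropic loss of carbon monoxide from a cyclic ketone to a diene.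

The drawing tells you which bonds have to change. C5 leaves with O3, so C6-C5 and C2-C5 both break, and C5-O3 ends as the triple bond of carbon monoxide. In what remains, C6-C7 rises to a double bond, C8-C2 rises to a double bond, and C7-C8 drops to a single bond. C6 and C2 become the outer carbons of the diene, with C7 and C8 in the middle. The new double bond at C6 is drawn trans, and C6 is a stereocentre no longer. The methyl and isobutyl groups are bystanders in the drawing, with no bond of theirs on the list of changes. One molecule gives two, and nothing comes in from outside.

What would one expect from the drawing alone? The forecaster reasoned that two strong bonds would have to stretch at once before carbon monoxide and the diene paid anything back. The forecaster argued that the isobutyl and methyl groups would make the emerging diene more stable, and it thought that they would bring the barrier somewhat below that of a bare ring. The forecaster reasoned that the bond to the methyl-bearing C6 would tolerate stretching better, and it expected C6-C5 to lengthen ahead of C2-C5. The forecaster judged that the transition state would be late, because two bonds would have to be largely broken before that payback arrived. The forecaster pictured the whole change as a single stage through one transition state.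

Now the path itself, from the ketone to the two fragments. What follows is electronic energy at B3LYP-D3(BJ)/def2-SVP in the gas phase wherever nothing else is named, with each barrier counted from the minimum at the reactant end of the path. Bond orders are Wiberg bond orders in the IAO basis. The things to watch are the two bonds from C5 into the ring. Where along the way is the top?

The transition state lies at 53% of the stretch of the path in which the bonds change. There, the bonds to C5 are the thing to look at: 53% into the stretch of the path in which the bonds change, the electronic energy at B3LYP-D3(BJ)/def2-SVP in the gas phase stands at 52.5 kcal/mol above the minimum at the reactant end of the path; C6-C5 is 2.15 Å long (bond order 0.38), C2-C5 is 2.09 Å long (0.42). For the place of the top on the path, the blind forecast that the transition state would be late does not hold: judged by how far the bond changes have come, the transition state is central.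

How high is that top? The calculation gives a 52.5 kcal/mol barrier in electronic energy above the minimum at the reactant end of the path at B3LYP-D3(BJ)/def2-SVP in the gas phase. Right beside it stands a 55.2 kcal/mol barrier in electronic energy above the minimum at the reactant end of the path at ωB97M-V/def2-TZVP//B3LYP-D3(BJ)/def2-SVP in the gas phase. On the height, the blind forecast of 46.0 kcal/mol for the barrier in electronic energy above the minimum at the reactant end of the path at B3LYP-D3(BJ)/def2-SVP in the gas phase lies 6.5 kcal/mol under the calculated value.

Do the two bonds from C5 change together or one after the other? C6-C5 is half changed at 46% of the stretch of the path in which the bonds change, and C2-C5 is half changed at 49% of that stretch. C6-C5 and C2-C5 are about equally far along at the transition state. As for the sequence, the blind forecast that C6-C5 would change before C2-C5 along the path stays open: the calculation does not settle it.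

How many stages does the path have? The forecast that the path would run in one stage holds: the path runs in one stage.

On the other side of the top, the same pair of bonds is the thing to look at: 98% into the stretch of the path in which the bonds change, the electronic energy at B3LYP-D3(BJ)/def2-SVP in the gas phase stands at 37.6 kcal/mol above the minimum at the reactant end of the path; C6-C5 is 2.63 Å long (bond order 0.06), C2-C5 is 2.67 Å long (0.06). The point at 98% of that stretch is not the path's end: its energy stands 8.2 kcal/mol above the minimum at the product end of the path. The step as drawn has a reaction energy in electronic energy between the minima at the two ends of the path at B3LYP-D3(BJ)/def2-SVP in the gas phase that comes to 29.4 kcal/mol.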